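`C[N:9]1[C:5](=[O:6])[C:3](=O)[C:7](Cl)=[C:8]1c1ccccc1F>>C/[N:9]=[C:8](\c1ccccc1F)[C:7](Cl)=[C:3]=O.[C-:5]#[O+:6]`

`C[N:9]1[C:5](=[O:6])[C:3](=O)[C:7](Cl)=[C:8]1c1c(F)c(F)c(F)c(F)c1F>>C/[N:9]=[C:8](\c1c(F)c(F)c(F)c(F)c1F)[C:7](Cl)=[C:3]=O.[C-:5]#[O+:6]`

The two reactions shown share their class: either one, taken from left to right as drawn, is a loss of carbon monoxide from a pyrrole-2,3-dione to an imidoylketene.

The 2-fluorophenyl member and the pentafluorophenyl member change the same bonds between the same labelled atoms. On the left-hand side of each stands a single molecule with a five-membered ring. That ring runs from N9 through C5, C3, C7 and C8 back to N9, with carbonyl groups at C5 and C3 and a double bond between C7 and C8. On the right-hand side stand two molecules: the open-chain imidoylketene and carbon monoxide. Two bonds are gone: N9-C5 breaks and C5-C3 breaks. The right-hand side has no bond between atoms that are unbonded on the left. N9-C8 rises to a double bond, C3-C7 rises to a double bond, and C7-C8 drops to a single bond. C5-O6, double on the left, is the triple bond of carbon monoxide on the right.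

The one group that is changed is the fluorinated phenyl ring on C8. In the 2-fluorophenyl member it carries one fluorine, on a ring carbon next to the carbon bonded to C8. In the pentafluorophenyl member all five remaining ring carbons carry fluorine. On both sides of each reaction the group sits on C8, an atom whose bonds change. C8 is next to N9, which loses its bond to C5; C5 and C3 lie further off.

The reaction energies compared come from the single level B3LYP-D3(BJ)/def2-SVP, for the gas phase; two reaction energies within 1.0 kcal/mol of each other are too close to call; otherwise the more negative one is named as the lower; either member's reaction energy is a difference between the separate, relaxed molecules of the two sides: right-hand side less left-hand side; neither kind of energy has structures of its own: structures and harmonic frequencies are those of B3LYP-D3(BJ)/def2-SVP; the conditions behind a free energy are an ideal gas at 1 atm for each molecule, and 298.15 K; where one molecule becomes two, vibration is traded for the free motion of a further molecule, and the entropy so gained puts the reaction energy in free energy below the electronic one.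

For the reaction energy in electronic energy the calculation returns 46.3 kcal/mol for the 2-fluorophenyl member and 43.8 kcal/mol for the pentafluorophenyl member; the difference comes to 2.5 kcal/mol, and the lower value belongs to the pentafluorophenyl member.

The 2-fluorophenyl member's reaction energy in free energy amounts to 29.8 kcal/mol, the pentafluorophenyl member's to 27.1 kcal/mol; the difference comes to 2.7 kcal/mol, and the lower value belongs to the pentafluorophenyl member.

The pentafluorophenyl member's reaction energy less the 2-fluorophenyl member's equals the energy of an exchange on paper, in which the pentafluorophenyl member's reaction runs forwards and the 2-fluorophenyl member's backwards.

On going from electronic energy to free energy the reaction energy of the 2-fluorophenyl member shifts by -16.5 kcal/mol, the one of the pentafluorophenyl member by -16.7 kcal/mol: the difference goes from -2.5 kcal/mol to -2.7 kcal/mol, a change of 0.2 kcal/mol.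

Within the class (202 counted pairs from 139 reactions), by size, reaction energies shift by 16.5 kcal/mol in the median and differences change by 0.4 kcal/mol; eight in ten differences change by no more than 0.8 kcal/mol; for the 150 pairs that can be ranked in electronic energy, the ranking in free energy is the same in 144, reversed in none and too close to call in 6; this pair was itself counted.

For one more pair from the class, estimate the difference in free energy by the one in electronic energy; eight times out of ten the two lie within 0.8 kcal/mol; the ranking is kept in 144 of 150 ranked pairs; single reaction energies are shifted at least twice as much, 16.5 kcal/mol against 0.4 kcal/mol in the median; whether the harmonic treatment is right in itself, these counts do not say.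

In this pair the difference changes by 0.2 kcal/mol, within the rule's 0.8 kcal/mol; in electronic energy as in free energy, the lower reaction energy belongs to the pentafluorophenyl member.

How often such an estimate holds was counted on some computed cases of the class; for further cases it may hold less often.

On the same geometries the more reliable ωB97M-V/def2-TZVP gives electronic reaction energies of +36.0 kcal/mol for the 2-fluorophenyl member and +33.5 kcal/mol for the pentafluorophenyl member.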